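Notes to self on the loss of carbon monoxide from the five-membered lactam `O=C1CC=CN1`, labelled `[O:4]=[C:5]1[NH:9][CH:6]=[CH:7][CH2:8]1`.

Start with what the drawing shows. C5 is the carbonyl carbon. It carries O4 as a double bond and sits in the ring between N9 and the methylene carbon C8. N9 bears one hydrogen and is bonded on its other side to C6. C6 and C7 are joined by the ring's double bond, and C7 is bonded to C8. So the ring runs C5, N9, C6, C7, C8 and back to C5, five atoms, and every one of them takes part.

The products are `[H]/[N:9]=[CH:6]/[CH:7]=[CH2:8]` and `[C-:5]#[O+:4]`. To get there, C5 has to let go of both ring neighbours: C5-C8 breaks and C5-N9 breaks. What leaves is C5 with O4, drawn with a triple bond and formal charges on both atoms. The four atoms that stay behind redraw their bonding. C8-C7 rises to a double bond, C7-C6 drops to a single bond, C6-N9 rises to a double bond. The hydrogen on N9 stays on N9. The whole thing in one line: `[O:4]=[C:5]1[NH:9][CH:6]=[CH:7][CH2:8]1>>[H]/[N:9]=[CH:6]/[CH:7]=[CH2:8].[O+:4]#[C-:5]`.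

Questions to carry along the path. How high is the barrier for pushing C5 out of the ring? Where on the path does the transition state lie? Do the bond changes come in one stage or in several? And where do the two breaking bonds stand near each end of the path?

Conventions, so I do not mix things up when I reread this: barriers are counted from the minimum at the reactant end of the path; unless something else is named they are given in electronic energy, in the gas phase, at B3LYP-D3(BJ)/def2-SVP. Also, by bond order is meant the Wiberg bond order in the IAO basis, by charge the IAO charge.

Near the reactant end the thing to look at is how C5 is held by its two ring neighbours. The calculation gives a point there: 4% into the stretch of the path in which the bonds change, the electronic energy at B3LYP-D3(BJ)/def2-SVP in the gas phase stands at 20.0 kcal/mol above the minimum at the reactant end of the path; C5-C8 is 1.79 Å long (bond order 0.84), C5-N9 is 1.42 Å long (1.13).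

Next, the top of the profile. For the climb the calculation gives a barrier of 62.1 kcal/mol in electronic energy above the minimum at the reactant end of the path at B3LYP-D3(BJ)/def2-SVP in the gas phase. A single point on the same geometry gives a barrier of 63.0 kcal/mol in electronic energy above the minimum at the reactant end of the path at ωB97M-V/def2-TZVP//B3LYP-D3(BJ)/def2-SVP in the gas phase. As for its position, the transition state lies at 50% of the stretch of the path in which the bonds change, and judged by how far the bond changes have come, the transition state is central.

On the number of stages, along the path the bonds change in one stage. For each breaking bond the calculation also locates a midpoint of its change: C5-C8 is half changed at 40% of the stretch of the path in which the bonds change, and C5-N9 is half changed at 48% of that stretch.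

What remains is the product end. How much contact is left between C5 and the four-atom chain there, and what is the energy? According to the calculation, 97% into the stretch of the path in which the bonds change, the electronic energy at B3LYP-D3(BJ)/def2-SVP in the gas phase stands at 46.1 kcal/mol above the minimum at the reactant end of the path; C5-C8 is 2.78 Å long (bond order 0.03), C5-N9 is 2.42 Å long (0.12).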